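The forecaster could see the two drawn structures, the list of bonds that change, and the kind of calculation that was asked for; it saw no energy, no length and no bond order. The reactant is `C[c:9]1[cH:1]c[nH:3][cH:6]1`, a five-membered ring with one nitrogen, N3, and a methyl group on C9. In the labelled form, `C[c:9]1[cH:1]c[nH:3][cH:6]1`, the hydrogen H1 sits on C1, the ring neighbour of C9, and C6 lies between C9 and N3. The product is `C[C@H:9]1[C-:1]=C[NH:3][CH+:6]1`. As drawn, C9 now carries four substituents, among them the methyl group and the former H1, while C1 bears a formal negative charge and C6 a formal positive charge. Two bonds are remade: C1-H1 breaks and C9-H1 forms. The three reacting atoms C1, H1 and C9 close a ring of three at the transition state, so the hydrogen moves across one ring bond within a single molecule.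

From these structures the forecaster reasoned toward a barrier. It reasoned that the product gives up the cyclic stabilization of the reactant and holds separated charge, so that the step should be strongly uphill. The forecaster argued that a hydrogen bridging two carbons in a three-centre arrangement would be costly even apart from that loss. The forecaster thought that the methyl group on C9 and the lone pair on N3 would help somewhat, but it judged that neither could compensate for what the ring gives up. The barrier was therefore expected to be of the kind that belongs to hydrogen shifts which destroy such a ring.

The position of the saddle point was argued from the same starting point. The forecaster reasoned that a product lying high above the reactant should give a transition state that looks like the product, with H1 already close to C9. For the geometry, the forecaster pictured a bridged hydrogen in which both bonds to H1 would be stretched, and it expected the breaking bond to be the longer of the two.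

The geometry of the saddle point comes before any energy. The calculation gives lengths of 1.19 Å for C9-H1 and 1.48 Å for C1-H1 at the transition state. For reference, the calculation has C1-H1 measuring 1.09 Å at the reactant end of the path and C9-H1 measuring 1.12 Å at the product end of the path. The saddle point carries a single imaginary frequency of 713i cm-1, and within that mode C1-H1 makes up 88% of the stretching of the two forming and breaking bonds in the imaginary mode.

How far the electrons have moved is a separate question, and here bond orders are Wiberg bond orders in the IAO basis and charges are IAO charges, at B3LYP-D3(BJ)/def2-SVP. The calculation gives a bond order of 0.60 for C9-H1 at the transition state and a bond order of 0.26 for C1-H1. Expressed as progress, the two forming and breaking bonds have made 72% of their change in bond order on average. On the relation between the two bonds, C1-H1 and C9-H1 are about equally far along at the transition state, and the path has a single stage. The ring skeleton responds as well: the calculation gives a bond order of 1.22 for C9-C6 at the transition state and a bond order of 1.40 for C6-N3. The charges describe the migrating hydrogen and the carbon it leaves. The calculation assigns a charge of 0.13 e on H1 at the reactant end of the path and a charge of -0.22 e on C1. At the saddle point it assigns a charge of 0.25 e on H1 at the transition state and a charge of -0.39 e on C1.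

The energies remain, and for them energies are given in electronic energy at ωB97M-V/def2-TZVP//B3LYP-D3(BJ)/def2-SVP in the gas phase, unless something else is named, and a barrier is counted from the minimum at the reactant end of the path. The calculation gives a barrier of 82.7 kcal/mol in electronic energy above the minimum at the reactant end of the path at ωB97M-V/def2-TZVP//B3LYP-D3(BJ)/def2-SVP in the gas phase. For the whole step it gives a reaction energy of 78.4 kcal/mol in electronic energy between the minima at the two ends of the path at ωB97M-V/def2-TZVP//B3LYP-D3(BJ)/def2-SVP in the gas phase.

The guesses can now be taken one at a time. On the height of the saddle point, the blind forecast of 65.0 kcal/mol for the barrier in electronic energy above the minimum at the reactant end of the path at ωB97M-V/def2-TZVP//B3LYP-D3(BJ)/def2-SVP in the gas phase came out 17.7 kcal/mol too low. On its place along the path, the blind forecast that the transition state would be late holds: the saddle point is late. On the bond to C9, the blind forecast of 1.26 Å for C9-H1 at the transition state came out 0.07 Å too long, which counts as a hit. On the bond to C1, the forecast of 1.36 Å for C1-H1 came out 0.12 Å too short, which counts as a hit.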